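Start with the groups you can read off at the reacting atoms: two fluorines on one carbon, and at the two ends of a triple bond a hydrogen and a quaternary carbon, as drawn in `[F:4][C:5][F:1].CC(C)(c1ccc(F)cc1)[C:3]#[CH:6]>>CC(C)(c1ccc(F)cc1)[C:3]1=[CH:6][C@:5]1([F:4])[F:1]`. The step drawn here, read from left to right, is an addition of a singlet carbene to an alkyne (a cyclopropene forms).

What is each molecule? The first partner, `[F:4][C:5][F:1]`, is difluorocarbene: its carbon, C5, is bonded to F4 and F1 and to nothing else. The second partner, `[CH:6]#[C:3]C(C)(C)c1ccc(F)cc1`, is a terminal alkyne. Its end carbon, C6, bears one hydrogen. Its inner carbon, C3, is bonded to the quaternary carbon. And what does that quaternary carbon carry? Two methyl groups and a phenyl ring, with a fluorine para to the point of attachment. So the ring stands one atom away from C3, and the reacting atoms of the alkyne carry no fluorine of their own.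

Which bonds change, and between which atoms? C5 has to become bonded to both alkyne carbons, so you write two new bonds: C5-C6 forms and C5-C3 forms, in the same step. C3-C6 is drawn as a triple bond in the alkyne and as a double bond in the product. The methyl groups and the fluorophenyl ring stand unchanged on both sides of the arrow.

What is new in `CC(C)([C:3]1=[CH:6][C:5]1([F:4])[F:1])c1ccc(F)cc1`? A three-membered ring of C3, C5 and C6, with its double bond between C3 and C6. C5 now bears its two fluorines and two ring bonds, C6 its hydrogen, and C3 the quaternary carbon.

Geometries from B3LYP-D3(BJ)/def2-SVP; on them electronic energies in the gas phase, barriers from the separated molecules. Between M06-2X/def2-TZVP and ωB97M-V/def2-TZVP this step's barrier moves by +1.9 kcal/mol: from 10.3 kcal/mol to 12.2 kcal/mol. The 30 steps of its class computed alike show +1.6 kcal/mol in the median for that change, eight of ten between +0.9 kcal/mol and +1.8 kcal/mol: this step lies over the upper end of that span. Add the class's median to a barrier at M06-2X/def2-TZVP: in eight of ten or more of these steps the sum lay within 0.7 kcal/mol of the barrier at ωB97M-V/def2-TZVP; on a next step of the class allow for as much. For this step the sum is 11.9 kcal/mol and the barrier at ωB97M-V/def2-TZVP 12.2 kcal/mol: 0.3 kcal/mol apart, within the allowance; the allowance is the longer of the span's two sides, so a step beyond the span's nearer end can still lie within the allowance; with nothing added the two barriers lie 1.9 kcal/mol apart; this step is itself among the 30 steps counted.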